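Notes to self on the swap in `C[CH:7]([OH:6])[CH:2](O)[O:3]O>>C[CH:7]([O:3]O)[CH:2](O)[OH:6]`. On seeing the structures, the forecaster thought of a double migration between neighbouring carbons, with each oxygen expected to bridge both carbons on the way across.

What the drawing says: in `C[CH:7]([OH:6])[CH:2](O)[O:3]O` the carbon C7 carries a methyl group and the hydroxyl oxygen O6. Its neighbour C2 carries a hydroxyl group of its own and the hydroperoxy group, attached through O3. In `C[CH:7]([O:3]O)[CH:2](O)[OH:6]` the two groups have traded carbons. C2-O3 breaks and C7-O6 breaks; C2-O6 forms and C7-O3 forms. The reacting atoms C2, O3, C7 and O6 make a ring of four atoms at the transition state. The bonds to hydrogen stay as drawn.

The reasoning toward the barrier went like this. The forecaster judged an exchange through four centres to be costly in itself. It reasoned that the bridging oxygens would be pushed into an unusual valence and that the carbons would be flattened. The forecaster thought the extra hydroxyl on C2 could steady positive character there, and it thought the methyl on C7 would do the same more weakly. The climb was therefore expected to come out below that of a bare alkane case.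

On the geometry, the forecaster reasoned that both sides hold the same set of groups, so the swap should cost or release next to nothing. From that it inferred that the saddle point should be central. The forecaster pictured the hydroperoxy group as the poorer bridging partner, because of the second oxygen attached to O3. It therefore expected C7-O3 to be the longer of the two partial bonds at C7.

Now the computed side, geometry to begin with. At C7, the incoming oxygen: the optimised saddle point has C7-O3 at 2.10 Å at the transition state, against C7-O3 at 1.42 Å at the product end of the path. The blind forecast of 1.97 Å for C7-O3 at the transition state is 0.13 Å shorter than the calculated value and counts as a hit. The departing hydroxyl oxygen starts with C7-O6 at 1.43 Å at the reactant end of the path, and the saddle point has C7-O6 at 1.76 Å at the transition state. For this bond, the forecast of 1.91 Å for C7-O6 is 0.15 Å longer than the calculated value and counts as a hit.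

The other carbon is worth writing down too. At C2, C2-O3 at the transition state, 2.42 Å, is longer than C7-O6, 1.76 Å. The new bond there stands with C2-O6 at 1.89 Å at the transition state.

How far has each bond come? A convention for later: by bond order is meant the Wiberg bond order in the IAO basis, by charge the IAO charge, at B3LYP-D3(BJ)/def2-SVP. Bond by bond, C2-O3 has covered 93% of the way to its product bond order at the transition state, while C7-O6 has covered 46% of the way to its product bond order. For the two new bonds, C2-O6 has covered 38% of the way to its product bond order, and C7-O3 has covered 25% of the way to its product bond order. Along the path C2-O3 changes before C7-O6. The charge on O3 goes with this: the calculation has a charge of -0.22 e on O3 at the reactant end of the path and a charge of -0.51 e on O3 at the transition state. Averaged, the four forming and breaking bonds have made 50% of their change in bond order on average. Regarding where the saddle point lies on the path: the blind forecast that the transition state would be central holds: the saddle point is central.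

The mode itself: the saddle point has a single imaginary frequency of 668i cm-1. In it, of the stretching of the four forming and breaking bonds in the imaginary mode, C7-O3 makes up 42%, and of the stretching of the four forming and breaking bonds in the imaginary mode, C7-O6 makes up 40%.

Energies come at the end. Convention: the level is ωB97M-V/def2-TZVP//B3LYP-D3(BJ)/def2-SVP in the gas phase and the energies are given in electronic energy, unless something else is named; a barrier is counted from the minimum at the reactant end of the path. The two ends of the path are separated by a reaction energy of -1.4 kcal/mol in electronic energy between the minima at the two ends of the path at ωB97M-V/def2-TZVP//B3LYP-D3(BJ)/def2-SVP in the gas phase. Two other functionals for the climb: the geometry level has a barrier of 72.9 kcal/mol in electronic energy above the minimum at the reactant end of the path at B3LYP-D3(BJ)/def2-SVP in the gas phase. A single point on the same geometries yields a barrier of 80.3 kcal/mol in electronic energy above the minimum at the reactant end of the path at M06-2X/def2-TZVP//B3LYP-D3(BJ)/def2-SVP in the gas phase. The value to keep in the notes is a barrier of 75.5 kcal/mol in electronic energy above the minimum at the reactant end of the path at ωB97M-V/def2-TZVP//B3LYP-D3(BJ)/def2-SVP in the gas phase. The blind forecast of 58.0 kcal/mol for the barrier in electronic energy above the minimum at the reactant end of the path at ωB97M-V/def2-TZVP//B3LYP-D3(BJ)/def2-SVP in the gas phase lies 17.5 kcal/mol under the calculated value.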